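Let us put the reaction on the board as drawn: `[O-:8][NH+:4]=[CH2:1].C=[CH2:5]>>C=[CH:5][O:8][NH:4][CH3:1]`. Of the three heavy atoms of the charged partner, the methylene carbon, the nitrogen and the oxygen, which one becomes more negative than any other labelled atom on the way to the transition state?

We have two molecules on the left. One is a chain of a methylene carbon, a nitrogen with a formal positive charge and an oxygen with a formal negative charge, `[O-:8][NH+:4]=[CH2:1]`. The other is ethene, `C=[CH2:5]`. On the right stands a single molecule, `C=[CH:5][O:8][NH:4][CH3:1]`, a vinyl group on oxygen, then nitrogen, then a methyl group. In the drawing C1-H5 forms, C5-O8 forms and C5-H5 breaks, and the reacting atoms close a ring of five atoms at the transition state. In the calculation, where the path begins, the two partners lie side by side in one complex.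

Bond by bond, the Wiberg order (IAO basis, at B3LYP-D3(BJ)/def2-SVP) at the reactant end of the path, then at the transition state, then at the product end: C1-H5 0.00, 0.35, 0.95; C5-O8 0.00, 0.56, 1.06; C5-H5 0.96, 0.60, 0.00; C1-N4 1.59, 1.27, 1.03; N4-O8 1.33, 1.14, 0.96.

The synchronicity at the transition state is 0.88: it is counted only over the bonds that form or break (C1-H5, C5-O8 and C5-H5), not over those that only change their order, and 1 would mean that all of them have gone through the same share of their change in bond order.

C1-H5 is the new bond that turns the methylene carbon next to nitrogen into the methyl carbon of the product, with a hydrogen that comes from ethene. For the motion across the saddle point, C1-H5 makes up 51% of the stretching of the three forming and breaking bonds in the transition state's imaginary mode (1019i cm-1): the largest share.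

The IAO charges on the named atoms, at B3LYP-D3(BJ)/def2-SVP, in e, at the same three places in the same order: N4 0.18, -0.03, -0.20; C1 -0.26, -0.24, -0.28; H5 0.13, 0.10, 0.11; C5 -0.28, -0.10, 0.06; O8 -0.48, -0.35, -0.25.

N4 is the middle atom of the three-atom chain: it bears a hydrogen and the formal positive charge on the left, and it is drawn neutral on the right. It sits next to C1-H5, bonded directly to C1. The computed charges show that among the named atoms N4 has become more negative by 0.21 e on the way to the transition state, more than any other.

C5 is the ethene carbon that gives up its hydrogen H5 and is joined to the oxygen O8; in the product it is the vinyl carbon on oxygen. It lies across the five-atom ring from C1 and is joined to H5 on the left of the drawing. For this carbon the calculation finds that on the way to the transition state C5 has become more positive by 0.18 e: the largest such shift among the named atoms.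

Over the five named atoms, from the methylene carbon round to the oxygen, about half of the shift in charge on the named atoms is done by the transition state.

For the passage of H5 to C1 and the closing of C5-O8 in the same step, we arrive at a barrier in electronic energy above the separated molecules at ωB97M-V/def2-TZVP//B3LYP-D3(BJ)/def2-SVP in the gas phase that comes to 48.9 kcal/mol.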